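Notes to self. Bonds to track, reading `c1ccccc1CC1CC[N:8](CC1)CC(=C)C(c1ccc([N+](=O)[O-])cc1)=O.C=C[CH2:7][Br:3]>>C=C[CH2:7][N@+:8]1(CC(=C)C(=O)c2ccc([N+](=O)[O-])cc2)CC[C@H](Cc2ccccc2)CC1.[Br-:3]`: N8-C7 forms and C7-Br3 breaks. In kind, the step is a substitution of halide by a tertiary amine.

Reading the drawing: in the substrate, N8 carries three carbons, two of them in the ring and one the methylene that links it to the carbon bearing the ketone and the terminal alkene. C7 is the methylene of the allyl bromide, bonded to Br3 and to the vinyl group. In the product, N8 carries four carbons and a formal positive charge, and Br3 stands alone as the bromide anion. The ketone, the nitro group and the benzyl group appear unchanged on both sides.

So, how high is the barrier of this step? And for one saddle point, does "the barrier" mean one number, or does it depend on the kind of energy and on the zero?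

For the numbers, the measure is gas-phase electronic energy, from the isolated molecules, if nothing else is said. The source of both geometries and energies is the neural network potential OrbMol v2. In the calculation, this saddle point has a 22.2 kcal/mol barrier, in electronic energy, above the separated molecules. One initial conformer stands behind the barrier.

Next question: what changes on leaving bare electronic energy? One definition is needed here. Under the Grimme treatment, each vibration's entropy lies between that of a harmonic oscillator and that of a free rotor, the softer the vibration the closer to the rotor, while zero-point energy and enthalpy stay harmonic. Free energy (low modes after Grimme, 298 K, 1 atm) in place of electronic energy lifts the barrier counted from the separated molecules by 15.5 kcal/mol. The same saddle point then carries a 37.7 kcal/mol barrier, in free energy, above the separated molecules.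

Now the zero. Two partners give two candidates: the molecules apart, or the pair they form with each other. The same saddle point also carries a 29.4 kcal/mol barrier, in electronic energy, above the complex of both partners. From the complex of the two partners the electronic barrier is 7.2 kcal/mol higher than from the separate molecules. Back in free energy, the step shows a 30.5 kcal/mol barrier, in free energy, above the complex of the two partners. The potential was fitted to ωB97M-V/def2-TZVPD.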